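`N#CC/[CH:6]=[S+:1]/[O-:5].C[C:8]#[C:7]Br>>C[C:8]1=[C:7](Br)[C@H:6](CC#N)[S:1][O:5]1`

`CC(C)/[CH:6]=[S+:1]/[O-:5].C[C:8]#[C:7]Br>>CC(C)[C@@H:6]1[S:1][O:5][C:8](C)=[C:7]1Br`

As drawn, from left to right, either reaction is a 1,3-dipolar cycloaddition of a sulfine (a thiocarbonyl oxide) to an alkyne.

Single change between the two drawings: the group on C6, cyanomethyl in the cyanomethyl member and isopropyl in the isopropyl member. The cyanomethyl group is a methylene tied to C6 and carrying a cyano group. The isopropyl group is a carbon tied to C6 and carrying two methyl groups. C6 is an atom that gains a bond, so the change sits directly on a reacting atom.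

The rest is common to both. Each sulfine has C6 double-bonded to S1, with one hydrogen on C6. S1 holds the positive formal charge, and O5, attached to S1, holds the negative one. The partner is a bromoalkyne: a triple bond between C7 and C8, bromine on C7, a methyl group on C8.

As drawn, C6-C7 forms and O5-C8 forms, and no bond breaks. C6-S1 drops to a single bond, and C7-C8 is drawn double in the product. The formal charges are gone. Each product is a neutral five-membered ring running C6, S1, O5, C8, C7, with C6 now a stereocentre.

Every barrier below is an electronic energy in the gas phase; for either member a barrier is the height above the separated molecules; a gap is called only where it is larger than 1.0 kcal/mol; no structure is optimised anew for either level: the geometries are those of B3LYP-D3(BJ)/def2-SVP.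

The cyanomethyl member comes to a barrier of 8.3 kcal/mol at B3LYP-D3(BJ)/def2-SVP, the isopropyl member to one of 9.5 kcal/mol: the cyanomethyl member has the lower one, by 1.2 kcal/mol.

At ωB97M-V/def2-TZVP the calculation gives 18.8 kcal/mol for the cyanomethyl member and 20.1 kcal/mol for the isopropyl member: the cyanomethyl member has the lower one, by 1.3 kcal/mol.

Set against B3LYP-D3(BJ)/def2-SVP, ωB97M-V/def2-TZVP moves the cyanomethyl member's barrier by +10.5 kcal/mol and the isopropyl member's by +10.6 kcal/mol; with its sign, as the isopropyl member's barrier less the cyanomethyl member's, the gap reads +1.2 kcal/mol and then +1.3 kcal/mol: a move of 0.1 kcal/mol.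

Across 562 counted pairs of 457 reactions in this class, a gap moves by 0.5 kcal/mol in the median where a barrier moves by 10.3 kcal/mol (sizes alone), and by 1.1 kcal/mol or less in eight pairs of ten; where the gap is called at B3LYP-D3(BJ)/def2-SVP, in 276 pairs, the order holds at ωB97M-V/def2-TZVP in 214, turns in none and is too close to call in 62; the count holds this pair too.

If a further pair of this class is in question, the gap at ωB97M-V/def2-TZVP is usually found within 1.1 kcal/mol of the gap at B3LYP-D3(BJ)/def2-SVP; a single barrier is another matter: its median move, 10.3 kcal/mol, is at least twice the gap's, 0.5 kcal/mol; none of these numbers says how accurate either level is.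

This pair's gap moves by 0.1 kcal/mol, within the 1.1 kcal/mol that eight of ten keep; the pair's order holds: the cyanomethyl member has the lower barrier at B3LYP-D3(BJ)/def2-SVP and at ωB97M-V/def2-TZVP.

How often such an estimate holds was counted on some computed cases of the class; for further cases it may hold less often.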